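What could the forecaster see, and what was hidden? Visible were the drawn structures: the reactant `C[C@H:5]1[CH2:9][C:4](=O)N[N:1]1C`, a five-membered ring, and the two products, `[CH2:9]=[CH:5]C` and `C[N:1]1N[C:4]1=O`, the second a three-membered ring that holds both nitrogens and the carbonyl carbon. Given as well were the bonds that change. N1-C4 forms, C9-C4 breaks, C5-N1 breaks, and C5-C9 rises to a double bond. Hidden was every energy, every length and every bond order.

How did the reasoning go from there? The forecaster pictured the small ring product as costly in energy. It reasoned that the acute angles of that ring would spoil the delocalisation of the amide-type unit, so that the product side should lie high above the reactant. From this the forecaster inferred that the saddle point should look like the products. The forecaster concluded that the barrier should be large for the same reason. The forecaster argued that the methyl group on C5 would support the developing alkene and a partial positive character at C5, so C5-N1 was expected to be stretched beyond a normal bond by a wide margin. For N1-C4 it expected a distance between a full bond and a nonbonded contact.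

What has to be known to begin with? The geometry at the saddle point. The reacting atoms form a ring of four atoms there, and the optimised structure has a single imaginary frequency of 613i cm-1. Where does the closing bond stand? The calculation finds N1-C4 measuring 1.53 Å at the transition state, against N1-C4 measuring 1.37 Å at the product end of the path. On this distance, the blind forecast of 1.85 Å for N1-C4 at the transition state was 0.32 Å too long.

Which number speaks for the carbon-nitrogen bond that opens? It begins with C5-N1 measuring 1.49 Å at the reactant end of the path, and the saddle point shows C5-N1 measuring 2.15 Å at the transition state. The forecast of 2.30 Å for C5-N1 was 0.15 Å too long, which counts as a hit. The remaining breaking bond goes from C9-C4 measuring 1.53 Å at the reactant end of the path to C9-C4 measuring 1.92 Å at the transition state.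

Lengths alone do not say how much bonding is left, and a convention is needed: charges are IAO charges and bond orders are Wiberg bond orders in the IAO basis, at B3LYP-D3(BJ)/def2-SVP. By that count, N1-C4 stands at 71% of its change in bond order at the transition state, and C5-N1 stands at 72% of its change in bond order. For the carbon-carbon bond to the carbonyl group, C9-C4 stands at 51% of its change in bond order. The future alkene bond has a bond order of 1.37 for C5-C9. Over the whole set, on average the three forming and breaking bonds stand at 65% of their change in bond order. As to where the saddle point lies between the two ends, the blind forecast that the transition state would be late holds: this is a late transition state.

How does the path run between its ends? The path has a single stage, and along the path C9-C4 lags behind N1-C4.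

How high is the climb? An energy needs its terms stated: the level is ωB97M-V/def2-TZVP//B3LYP-D3(BJ)/def2-SVP in the gas phase and the energies are given in electronic energy, unless something else is named; a barrier is counted from the minimum at the reactant end of the path. The products come out with a 53.6 kcal/mol reaction energy in electronic energy between the minima at the two ends of the path at ωB97M-V/def2-TZVP//B3LYP-D3(BJ)/def2-SVP in the gas phase. The saddle point stands at a barrier of 95.7 kcal/mol in electronic energy above the minimum at the reactant end of the path at ωB97M-V/def2-TZVP//B3LYP-D3(BJ)/def2-SVP in the gas phase. Set against that figure, the blind forecast of 62.0 kcal/mol for the barrier in electronic energy above the minimum at the reactant end of the path at ωB97M-V/def2-TZVP//B3LYP-D3(BJ)/def2-SVP in the gas phase was 33.7 kcal/mol too low.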